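`C[C:2]#[CH:6].CCO[BH:4]OCC`

On the alkyne, C2 carries a methyl group and C6 carries its one hydrogen; on the other partner, B4 carries two ethoxy groups and H4. The step as drawn, for my own reference: `C[C:2]#[CH:6].CCO[BH:4]OCC>>CCO[B:4](OCC)[C:2](C)=[CH2:6]`. As drawn, from left to right, this step is a hydroboration of an alkyne by a free monomeric borane, boron and hydrogen adding to one side over four centres. Reading the drawing, C2-B4 and C6-H4 are new bonds, B4-H4 is lost, and C2-C6 goes from triple to double. So two bonds form and one breaks, all among the same four atoms.

What I want pinned down for later is what "the barrier" of this one saddle point means. How high does it stand? Which kind of energy is being quoted, and from which zero is it counted?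

Convention for these notes: unless the sentence names something else, read every energy as electronic energy at ωB97M-V/def2-TZVP on geometries from B3LYP-D3(BJ)/def2-SVP in the gas phase and every barrier as measured from the separated molecules. On that footing, the saddle point has a barrier that comes to 35.8 kcal/mol in electronic energy above the separated molecules at ωB97M-V/def2-TZVP//B3LYP-D3(BJ)/def2-SVP in the gas phase.

Now I walk through the kinds of energy, one at a time. Zero-point energy is the vibrational energy that a molecule retains even in its lowest vibrational state. With that term included, the step has a barrier that comes to 36.0 kcal/mol in electronic energy with zero-point energy above the separated molecules at ωB97M-V/def2-TZVP//B3LYP-D3(BJ)/def2-SVP in the gas phase. Going from electronic energy to electronic energy with zero-point energy at B3LYP-D3(BJ)/def2-SVP in the gas phase moves the barrier, counted from the separated molecules, by 0.2 kcal/mol: the two values count as about the same. Enthalpy is the next kind, and for it the calculation has a barrier that comes to 35.4 kcal/mol in enthalpy above the separated molecules at ωB97M-V/def2-TZVP//B3LYP-D3(BJ)/def2-SVP in the gas phase. Then comes free energy, where the step shows a barrier that comes to 47.2 kcal/mol in free energy (harmonic, 1 atm) above the separated molecules at ωB97M-V/def2-TZVP//B3LYP-D3(BJ)/def2-SVP in the gas phase. Going from electronic energy to free energy (harmonic, 1 atm) at B3LYP-D3(BJ)/def2-SVP in the gas phase raises the barrier, counted from the separated molecules, by 11.4 kcal/mol. Treating the low modes differently brings a barrier that comes to 47.6 kcal/mol in free energy (low modes after Grimme, 1 atm) above the separated molecules at ωB97M-V/def2-TZVP//B3LYP-D3(BJ)/def2-SVP in the gas phase. Changing the standard state as well brings a barrier that comes to 45.7 kcal/mol in free energy (low modes after Grimme, 1 M) above the separated molecules at ωB97M-V/def2-TZVP//B3LYP-D3(BJ)/def2-SVP in the gas phase. The harmonic counterpart at that standard state is a barrier that comes to 45.3 kcal/mol in free energy (harmonic, 1 M) above the separated molecules at ωB97M-V/def2-TZVP//B3LYP-D3(BJ)/def2-SVP in the gas phase.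

Everything so far starts from the two molecules apart. The two partners also form a complex at the reactant end of the path, and that minimum is a second zero. Counted from there, the step has a barrier that comes to 39.3 kcal/mol in electronic energy above the complex of the two partners at ωB97M-V/def2-TZVP//B3LYP-D3(BJ)/def2-SVP in the gas phase. The free-energy counterpart from that complex is a barrier that comes to 41.0 kcal/mol in free energy (low modes after Grimme, 1 M) above the complex of the two partners at ωB97M-V/def2-TZVP//B3LYP-D3(BJ)/def2-SVP in the gas phase.

How far apart do the two zeros lie? Counted from the complex of the two partners the barrier in electronic energy at B3LYP-D3(BJ)/def2-SVP in the gas phase is 4.7 kcal/mol higher than counted from the separated molecules. The depth of the complex is no sharp number here: in a double-zeta basis close partners borrow each other's basis functions, and that lowers both the complex and the transition state by a few kcal/mol against the separated molecules.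

Where does the step lead once the saddle point is passed? The path ends with a reaction energy that comes to -41.4 kcal/mol in electronic energy between the minima at the two ends of the path at B3LYP-D3(BJ)/def2-SVP in the gas phase. The step has a reaction energy that comes to -39.2 kcal/mol in electronic energy between the minima at the two ends of the path at ωB97M-V/def2-TZVP//B3LYP-D3(BJ)/def2-SVP in the gas phase.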